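The forecaster saw the structures, the bonds that change, the level and the medium. It saw no number from the calculation: no energy, no length, no bond order. What it had to work from is this step: `COC(=O)[C:9]1([Se@@:8](C)=[O:2])CC[CH2:5]1>>COC(=O)[C:9]1=[CH:5]CC1.C[Se:8][OH:2]`. The step drawn here, read from left to right, is a selenoxide syn elimination.

Reading the drawing takes a moment. The four-membered ring carries two groups on C9: the methyl ester and the selenium. Se8 holds a methyl group and the oxygen O2. C5 is the ring carbon next to C9, and it bears H5, the hydrogen that moves. H5-O2 forms, H5-C5 breaks and C9-Se8 breaks. C5-C9 rises to a double bond, and Se8-O2 drops to a single bond. Two molecules leave the step, the ring ester `COC(=O)C1=CCC1` and the small selenium acid `C[Se]O`.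

The forecaster started with the two things pulling on the barrier. It reasoned that the ester would take up part of the developing character at C9. The forecaster thought this should make the C9-Se8 bond easier to stretch. Against that, a double bond put into a four-membered ring should cost energy. The forecaster expected a barrier set by the balance of these two effects. For the geometry, the forecaster pictured C9-Se8 stretched a good way but still unbroken at the transition state. H5 should stand about midway between C5 and O2. The forecaster reasoned that the energy released over the whole step and the burden of the product ring would pull in opposite directions. The forecaster concluded that the transition state would be central.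

Now to the calculation. The saddle point carries a single imaginary frequency of 912i cm-1, and the path has a single stage. Its reacting atoms form a ring of five atoms. It is s-cis: the ester carbonyl has its oxygen on the same side of its bond to C9 as the forming double bond C5-C9. Which bonds stretch in the imaginary motion? H5-O2 makes up 56% of the stretching of the three forming and breaking bonds in the imaginary mode, H5-C5 makes up 44% of the stretching of the three forming and breaking bonds in the imaginary mode, and C9-Se8 makes up 0% of the stretching of the three forming and breaking bonds in the imaginary mode.

Take the hydrogen's carbon side, where the optimised structures have H5-C5 measuring 1.10 Å at the reactant end of the path and H5-C5 measuring 1.29 Å at the transition state. The forecast of 1.35 Å for H5-C5 was 0.06 Å too long, which counts as a hit. On the oxygen side stand H5-O2 measuring 1.31 Å and H5-O2 measuring 0.98 Å at the product end of the path. At the selenium end of the molecule, the computed structures have C9-Se8 measuring 2.04 Å at the reactant end of the path and C9-Se8 measuring 2.58 Å at the transition state. The forecast of 2.38 Å for C9-Se8 was 0.20 Å too short.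

Lengths alone leave open how far each bond has come, so bond orders are the next thing to read. Bond orders are Wiberg bond orders in the IAO basis and charges are IAO charges, at B3LYP-D3(BJ)/def2-SVP. The saddle point has a bond order of 0.51 for H5-C5 at the transition state and a bond order of 0.38 for H5-O2. Around the selenium it has a bond order of 0.35 for C9-Se8, a bond order of 1.28 for C5-C9 and a bond order of 1.10 for Se8-O2. The bond order of C9-Se8 at the transition state, 0.35, is smaller than that of H5-C5, 0.51. For the hydrogen, H5-C5 and H5-O2 are about equally far along at the transition state, and along the path H5-C5 and H5-O2 change together. Counted as progress, H5-C5 has covered 47% of the way to its product bond order at the transition state, and H5-O2 has covered 44% of the way to its product bond order. For the selenium bond, C9-Se8 has covered 55% of the way to its product bond order. On average the three forming and breaking bonds stand at 49% of their change in bond order, with a synchronicity of 0.93 at the transition state. The blind forecast that the transition state would be central holds: this is a central transition state.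

The charges are worth a look at the two atoms of the selenium-oxygen link. On selenium the calculation has Se8 with a charge of 1.09 e at the reactant end of the path and Se8 with a charge of 0.71 e at the transition state. On the oxygen stand O2 with a charge of -0.86 e at the reactant end of the path and O2 with a charge of -0.69 e at the transition state.

That leaves the energy. Energies are given in electronic energy at ωB97X-D/def2-TZVP//B3LYP-D3(BJ)/def2-SVP in the gas phase and a barrier is counted from the minimum at the reactant end of the path, unless something else is named. The balance of the whole step comes to a reaction energy of 0.2 kcal/mol in electronic energy between the minima at the two ends of the path at ωB97X-D/def2-TZVP//B3LYP-D3(BJ)/def2-SVP in the gas phase. The surroundings enter next. At B3LYP-D3(BJ)/def2-SVP, in electronic energy, the SMD (solvation model based on density) continuum model of acetonitrile in place of the gas phase raises the barrier, counted from the reactant at its lowest located minimum, by 2.3 kcal/mol. At B3LYP-D3(BJ)/def2-SVP, in electronic energy, the SMD (solvation model based on density) continuum model of toluene in place of the gas phase raises the barrier, counted from the reactant at its lowest located minimum, by 1.1 kcal/mol. For the height of the climb itself, one set of structures, the saddle point and the minima on both sides as optimised at B3LYP-D3(BJ)/def2-SVP, gives a barrier in electronic energy above the minimum at the reactant end of the path in the gas phase of 17.4 kcal/mol at B3LYP-D3(BJ)/def2-SVP, 18.4 kcal/mol at B3LYP/6-31G(d), 19.0 kcal/mol at PBE0-D3(BJ)/def2-SVP, 27.1 kcal/mol at ωB97M-V/def2-TZVP and 26.8 kcal/mol at ωB97X-D/def2-TZVP. The blind forecast of 19.0 kcal/mol for the barrier in electronic energy above the minimum at the reactant end of the path at ωB97X-D/def2-TZVP//B3LYP-D3(BJ)/def2-SVP in the gas phase was 7.8 kcal/mol too low.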